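Exam question: trace the step `C[C:7]#[N+:3][CH2-:2].C1CC1[N:5]=[CH2:6]>>C[C:7]1=[N:3][CH2:2][N:5](C2CC2)[CH2:6]1` from its reactant end to its product end, and state where its transition state lies and how high its barrier is.

The answer begins at the reactant end of the path, where two separate molecules stand. One is `C[C:7]#[N+:3][CH2-:2]`. In it C7 carries a methyl group and is triply bonded to N3, which bears the formal positive charge, while the methylene end C2, joined to N3, bears the formal negative charge. The other is `C1CC1[N:5]=[CH2:6]`. It has a double bond between N5 and the methylene end C6, and N5 carries a cyclopropyl group. As drawn, from left to right, this step is a 1,3-dipolar cycloaddition of a nitrile ylide to an imine.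

The product is `C[C:7]1=[N:3][CH2:2][N:5](C2CC2)[CH2:6]1`. It holds a five-membered ring. Going round that ring from C7, one meets C6, N5, C2 and N3, and then C7 again. C7 and C6 are joined in the drawing, as are C2 and N5, so two bonds form, C7-C6 and C2-N5. In the same step C6-N5 drops to a single bond. C7 keeps its methyl group and N5 its cyclopropyl group, C7 and N3 are drawn with a double bond, and the ring carries no formal charge. C2 and N3 are drawn with a single bond on both sides.

Energies are given in electronic energy at B3LYP-D3(BJ)/def2-SVP in the gas phase, unless something else is named, and a barrier is counted from the complex of the two partners. By bond order is meant the Wiberg bond order in the IAO basis.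

Where on the path does the transition state lie? The transition state lies at 44% of the stretch of the path in which the bonds change. The atoms to look at there are C7 with C6 and C2 with N5. In the calculation, 44% into the stretch of the path in which the bonds change, the electronic energy at B3LYP-D3(BJ)/def2-SVP in the gas phase stands at 7.6 kcal/mol above the complex of the two partners; C7-C6 is 2.27 Å long (bond order 0.30), C2-N5 is 2.42 Å long (0.22).

How high is the barrier? The calculation gives a barrier in electronic energy above the complex of the two partners at B3LYP-D3(BJ)/def2-SVP in the gas phase that comes to 7.6 kcal/mol. Beside it stands a barrier in electronic energy above the complex of the two partners at ωB97M-V/def2-TZVP//B3LYP-D3(BJ)/def2-SVP in the gas phase that comes to 8.4 kcal/mol.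

How far have the bond changes come at the transition state? Judged by how far the bond changes have come at the transition state, 26% on average (under 40% early, over 60% late), the transition state is early; the per cent of the stretch says where it lies on the way, which is another measure. The path runs in one stage.

Next in view stand C7 with C6 and C2 with N5 again, the atoms of the two new bonds. Along the computed path, 98% into the stretch of the path in which the bonds change, the electronic energy at B3LYP-D3(BJ)/def2-SVP in the gas phase stands at 43.7 kcal/mol below the complex of the two partners; C7-C6 is 1.62 Å long (bond order 0.95), C2-N5 is 1.64 Å long (0.90). The point at 98% of that stretch is not the path's end: its energy stands 14.0 kcal/mol above the minimum at the product end of the path. Computed for the whole step is a reaction energy in electronic energy between the minima at the two ends of the path at B3LYP-D3(BJ)/def2-SVP in the gas phase that comes to -57.7 kcal/mol. On the same geometries the more reliable ωB97M-V/def2-TZVP gives this step a reaction energy of -65.3 kcal/mol.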